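A: The drawing comes first: `C[C@@:5]1(c2ccc(Cl)cc2)[CH2:7][C:4](=O)[O:6]1>>C[C:5](c1ccc(Cl)cc1)=[O:6].O=[C:4]=[CH2:7]`. The forecaster thought of positive charge building on C5 as the ring opened.

B: What is the step, by name?

A: As drawn, from left to right, this step is a [2+2] cycloreversion of a beta-lactone to a ketene and a carbonyl compound.

B: Walk me through the atoms.

A: The ring holds four atoms: C5, C7, C4 and O6. C4 is the carbonyl carbon of the lactone, and C7 is the ring methylene between C4 and C5. C5 also carries a methyl group and a para-chlorophenyl group. C7-C5 and O6-C4 break. C7-C4 rises to a double bond in the ketene, and C5-O6 rises to a double bond in the carbonyl compound.

B: What would those groups on C5 do?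

A: The forecaster reasoned that a tertiary benzylic centre would stabilise the positive charge. It reasoned that the aryl ring would delocalise that charge, and that the chlorine would withdraw only mildly.

B: And what would that mean for the barrier?

A: The forecaster argued that this stabilisation would lower the barrier relative to a bare beta-lactone.

B: How far should each ring bond stretch at the saddle point?

A: The forecaster expected C7-C5 to be stretched yet still clearly interacting. It mistakenly took O6-C4 to be weakened by the adjacent carbonyl, which in an ester strengthens that bond by conjugation, and reasoned that O6-C4 would be further along. It also thought that the shorter starting length of O6-C4 would leave that bond proportionally more broken.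

B: And the overall look of the saddle point?

A: The forecaster judged that the fragments would be only partly formed, and it concluded that the transition state would be neither very early nor very late, so central.

B: Now the calculation. What does an energy mean in what follows?

A: Energies are given in enthalpy at ωB97M-V/def2-TZVP//B3LYP-D3(BJ)/def2-SVP in the gas phase, unless something else is named, and a barrier is counted from the reactant at its lowest located minimum.

B: Start with the two ends of the step.

A: Between them stands a reaction energy of 22.9 kcal/mol in enthalpy between the separate, relaxed molecules of the two sides at ωB97M-V/def2-TZVP//B3LYP-D3(BJ)/def2-SVP in the gas phase.

B: How high is the climb between those ends?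

A: The calculation arrives at a barrier in enthalpy above the reactant at its lowest located minimum at ωB97M-V/def2-TZVP//B3LYP-D3(BJ)/def2-SVP in the gas phase that comes to 51.5 kcal/mol. The blind forecast of 43.0 kcal/mol for the barrier in enthalpy above the reactant at its lowest located minimum at ωB97M-V/def2-TZVP//B3LYP-D3(BJ)/def2-SVP in the gas phase was 8.5 kcal/mol too low.

B: Now the geometry, beginning with the ring bond between the two carbons.

A: The optimised path has C7-C5 measuring 1.55 Å at the reactant end of the path, then C7-C5 measuring 2.42 Å at the transition state. The forecast of 2.12 Å for C7-C5 was 0.30 Å too short.

B: And the ring bond to oxygen?

A: Here the path runs from O6-C4 measuring 1.37 Å at the reactant end of the path to O6-C4 measuring 1.60 Å at the transition state. The forecast of 2.02 Å for O6-C4 was 0.42 Å too long.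

B: Lengths are one measure. What is the other?

A: The bond orders are of Wiberg's kind, in the IAO basis and the charges are IAO charges, at B3LYP-D3(BJ)/def2-SVP. The computed structure has a C7-C5 bond order of 0.28 at the transition state beside an O6-C4 bond order of 0.62. Alongside these stand a C7-C4 bond order of 1.36 and a C5-O6 bond order of 1.25.

B: How far along is each breaking bond?

A: C7-C5 has covered 71% of the way to its product bond order, and O6-C4 has covered 41% of the way to its product bond order. At the transition state, O6-C4 is less advanced than C7-C5. The forecaster's guess that O6-C4 would be further along does not hold.

B: Is there any intermediate stop along the way?

A: The path has a single stage. On average the two breaking bonds stand at 56% of their change in bond order at the transition state. The blind forecast that the transition state would be central holds: the saddle point is central.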